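What happens in this step, `O=[N+]([O-])[C@@H]1C[C@@H:1]2[CH:9]=[CH:4][C@H:7]1[C:2](=O)[O:6]2>>O=[C:2]=[O:6].O=[N+]([O-])[C@@H]1C[CH:1]=[CH:9][CH:4]=[CH:7]1`, and which bonds change?

Let us read the drawing slowly, group by group. C7 carries one hydrogen and is bonded to C2, to C4 and to the ring carbon bearing the nitro group. C1 also carries one hydrogen and is bonded to O6, to C9 and to a methylene carbon, the neighbour of that nitro-bearing carbon. C2 is a carbonyl carbon bonded to O6, and the two form a cyclic ester link. C4 and C9 each carry one hydrogen and share the one carbon-carbon double bond of the reactant.

As drawn, from left to right, this step is a retro-Diels-Alder loss of carbon dioxide from the bicyclic adduct of a 2-pyrone and an alkene.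

On the left there is one molecule, in which C1 and C7 are the bridgeheads of three bridges, each of two atoms. On the right there are two molecules. One is carbon dioxide, built from C2, O6 and the carbonyl oxygen on C2. The other is a six-membered carbon ring with a nitro group and two carbon-carbon double bonds. To reach them, C7-C2 breaks and C1-O6 breaks. C7-C4 rises to a double bond, C9-C1 rises to a double bond, and C4-C9 drops to a single bond. O6-C2 rises to a double bond.

A reaction energy is the difference between the separate, relaxed molecules of the two sides; both levels are run on one set of geometries, from B3LYP-D3(BJ)/def2-SVP; the comparison is of electronic energies in the gas phase. This step's reaction energy reads -5.4 kcal/mol at B3LYP-D3(BJ)/def2-SVP and -3.4 kcal/mol at ωB97M-V/def2-TZVP: the reaction energy shifts by +2.0 kcal/mol. In this class, with 384 steps counted, the same change of level shifts the reaction energy by +1.5 kcal/mol in the median, by +0.7 kcal/mol to +2.7 kcal/mol in eight of ten; among those counted, this step lies inside that span. For a further step in this class, add 1.5 kcal/mol to the value at B3LYP-D3(BJ)/def2-SVP, and the result estimates its reaction energy at ωB97M-V/def2-TZVP, allowing 1.2 kcal/mol, that span's farthest reach from its median; such a margin covers the move from one level to the other and says nothing of the error left at the second. For this step the rule yields -5.4 kcal/mol plus 1.5 kcal/mol, that is -3.9 kcal/mol, where ωB97M-V/def2-TZVP gives -3.4 kcal/mol, a gap of 0.5 kcal/mol, inside the margin.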